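Question: how far does the barrier of the step `O=[C:1]=[CH2:5].BrC=[C:3]=[O:7]>>O=[C:1]1[CH2:5]/[C:3](=C\Br)[O:7]1` differ from level to level while the saddle point stays the one optimised at a single level?

Two new bonds have to form, C5-C3 and C1-O7, and no bond breaks outright. C5-C1 drops to a single bond, and C3-O7 drops to a single bond. C5 is the methylene end of `[CH2:5]=[C:1]=O`, and C1 is its central carbon, which keeps its own oxygen as a carbonyl group in the product. C3 is the central carbon of `[O:7]=[C:3]=CBr`, O7 is the oxygen on it, and the carbon that bears the bromine stays attached to C3 by a double bond. C1, C5, C3 and O7 then stand in one ring, so `O=C1C/C(=C\Br)O1` holds a four-membered ring with the bromine-bearing carbon outside it. As drawn, from left to right, this step is a [2+2] cycloaddition of two ketenes to a 4-alkylidene beta-lactone (the diketene type).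

The saddle point and the minima on both sides were optimised at B3LYP-D3(BJ)/def2-SVP, and each other level is a single point on those geometries. What does each other level do to the barrier, and how high is the barrier at each? Barriers are counted from the separated molecules; unless something else is named they are given in electronic energy, in the gas phase, at B3LYP-D3(BJ)/def2-SVP.

Of the three other levels, one differs from the geometry's own level in the basis set alone, and two carry another functional in that same basis set. For the basis set on its own, set against B3LYP-D3(BJ)/def2-SVP, B3LYP-D3(BJ)/def2-TZVP//B3LYP-D3(BJ)/def2-SVP raises the barrier, counted from the separated molecules, by 1.3 kcal/mol, both in electronic energy in the gas phase. Next come the two levels with another functional. With the first of these, set against B3LYP-D3(BJ)/def2-SVP, M06-2X/def2-TZVP//B3LYP-D3(BJ)/def2-SVP raises the barrier, counted from the separated molecules, by 1.6 kcal/mol, both in electronic energy in the gas phase. With the second, set against B3LYP-D3(BJ)/def2-SVP, ωB97X-D/def2-TZVP//B3LYP-D3(BJ)/def2-SVP raises the barrier, counted from the separated molecules, by 2.1 kcal/mol, both in electronic energy in the gas phase.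

Now the barriers themselves, in that order. The starting figure for these shifts is a 14.6 kcal/mol barrier in electronic energy above the separated molecules at B3LYP-D3(BJ)/def2-SVP in the gas phase. The single point in the other basis set yields a 15.9 kcal/mol barrier in electronic energy above the separated molecules at B3LYP-D3(BJ)/def2-TZVP//B3LYP-D3(BJ)/def2-SVP in the gas phase. The next single point yields a 16.2 kcal/mol barrier in electronic energy above the separated molecules at M06-2X/def2-TZVP//B3LYP-D3(BJ)/def2-SVP in the gas phase. The remaining single point yields a 16.7 kcal/mol barrier in electronic energy above the separated molecules at ωB97X-D/def2-TZVP//B3LYP-D3(BJ)/def2-SVP in the gas phase.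

How much energy lies between the two sides of the reaction at each level? The optimised minima give a -31.4 kcal/mol reaction energy in electronic energy between the separate, relaxed molecules of the two sides at B3LYP-D3(BJ)/def2-SVP in the gas phase. The single point in the other basis set comes to a -25.7 kcal/mol reaction energy in electronic energy between the separate, relaxed molecules of the two sides at B3LYP-D3(BJ)/def2-TZVP//B3LYP-D3(BJ)/def2-SVP in the gas phase. The next single point comes to a -30.7 kcal/mol reaction energy in electronic energy between the separate, relaxed molecules of the two sides at M06-2X/def2-TZVP//B3LYP-D3(BJ)/def2-SVP in the gas phase. The remaining single point comes to a -30.9 kcal/mol reaction energy in electronic energy between the separate, relaxed molecules of the two sides at ωB97X-D/def2-TZVP//B3LYP-D3(BJ)/def2-SVP in the gas phase.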